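`CC(C)/[CH:2]=[S+:1]/[O-:7].CO/[CH:8]=[CH:9]\C`

Two bonds have to be made in this step, C2-C8 and O7-C9, and you can read both off the drawing: `CC(C)/[CH:2]=[S+:1]/[O-:7].CO/[CH:8]=[CH:9]\C>>CO[C@@H:8]1[C@@H:2](C(C)C)[S:1][O:7][C@@H:9]1C`. What else changes in the drawing? C2-S1 drops to a single bond, and C8-C9 drops to a single bond. C2 carries the isopropyl group, C8 the methoxy group and C9 the methyl group. Walk round the product and you meet a ring of five atoms: C2, S1, O7, C9, C8.

The step drawn here, read from left to right, is a 1,3-dipolar cycloaddition of a sulfine (a thiocarbonyl oxide) to an alkene. This sulfine has two forms, and this step starts from the one with the larger group on carbon across from the oxygen; its barrier and reaction energy count from that form alone.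

The transition state of this step is exo, with the methyl group as the reference. Now you want its height. But how many numbers can you quote for one saddle point? Which kind of energy do you mean, and where does your count begin? Let us take those questions in turn.

You need a convention to start from: here the level is ωB97M-V/def2-TZVP//B3LYP-D3(BJ)/def2-SVP in the gas phase, energies are told in electronic energy and a barrier is measured from the separated molecules, save where something else is named. On that footing the saddle point stands at a 22.1 kcal/mol barrier in electronic energy above the separated molecules at ωB97M-V/def2-TZVP//B3LYP-D3(BJ)/def2-SVP in the gas phase.

What happens as you move away from the bare electronic energy? Include the vibrations at their lowest level and you have a 23.4 kcal/mol barrier in electronic energy with zero-point energy above the separated molecules at ωB97M-V/def2-TZVP//B3LYP-D3(BJ)/def2-SVP in the gas phase. The enthalpy of activation is the heat content of the saddle point minus that of the starting molecules, with zero-point and thermal energy counted in. For this saddle point you get a 22.7 kcal/mol barrier in enthalpy above the separated molecules at ωB97M-V/def2-TZVP//B3LYP-D3(BJ)/def2-SVP in the gas phase.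

Turn to free energy, and the calculation has a 36.9 kcal/mol barrier in free energy (harmonic, 1 atm) above the separated molecules at ωB97M-V/def2-TZVP//B3LYP-D3(BJ)/def2-SVP in the gas phase. Does the treatment of the low modes matter? Handle them after Grimme and you read a 37.3 kcal/mol barrier in free energy (low modes after Grimme, 1 atm) above the separated molecules at ωB97M-V/def2-TZVP//B3LYP-D3(BJ)/def2-SVP in the gas phase. And the standard state? Change it, and the harmonic treatment gives a 35.0 kcal/mol barrier in free energy (harmonic, 1 M) above the separated molecules at ωB97M-V/def2-TZVP//B3LYP-D3(BJ)/def2-SVP in the gas phase. The Grimme treatment then gives a 35.4 kcal/mol barrier in free energy (low modes after Grimme, 1 M) above the separated molecules at ωB97M-V/def2-TZVP//B3LYP-D3(BJ)/def2-SVP in the gas phase.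

So much for the kind of energy. Where does the count begin? Two partners offer you two places to start. Take the complex they form as your zero and the saddle point shows a 27.5 kcal/mol barrier in electronic energy above the complex of the two partners at ωB97M-V/def2-TZVP//B3LYP-D3(BJ)/def2-SVP in the gas phase. In free energy you find a 29.9 kcal/mol barrier in free energy (harmonic, 1 atm) above the complex of the two partners at ωB97M-V/def2-TZVP//B3LYP-D3(BJ)/def2-SVP in the gas phase.

How far apart do the two zeros lie? Counted from the complex of the two partners the barrier in electronic energy at B3LYP-D3(BJ)/def2-SVP in the gas phase is 8.7 kcal/mol higher than counted from the separated molecules. Keep basis-set superposition in mind: with a double-zeta basis, partners that sit close use each other's basis functions, so the complex and the saddle point both come out a few kcal/mol too low relative to the separated molecules.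

Where does the step lead, once the ring is closed? The step carries a -27.7 kcal/mol reaction energy in electronic energy between the minima at the two ends of the path at ωB97M-V/def2-TZVP//B3LYP-D3(BJ)/def2-SVP in the gas phase. A second count gives a -32.2 kcal/mol reaction energy in electronic energy between the minima at the two ends of the path at B3LYP-D3(BJ)/def2-SVP in the gas phase.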